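Start with the drawing: `CO[C:6](C(=[OH+])[C:1](OC)=[CH2:8])=[CH2:5]>>CO[C+:6]1C(O)=[C:1](OC)[CH2:8][CH2:5]1`

The step drawn here, read from left to right, is a Nazarov cyclisation.

The central carbon of the reactant holds the protonated carbonyl oxygen. On one side of it stands C6, on the other C1, and each of these two carbons carries a methoxy group. Each also has a double bond out to a methylene end: C5 on C6, C8 on C1. As drawn, the two arms carry the same groups. The methylene ends are the atoms that have to meet.

Now the right-hand side. C5-C8 forms, and that closes the ring. C5-C6 drops to a single bond. C1-C8 drops to a single bond as well. The product is a five-membered ring. Its oxygen on the old carbonyl carbon is now a hydroxyl group, that carbon has a double bond to C1, and the positive charge is drawn on C6, beside its methoxy group. Both methoxy groups stay in place.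

That leaves a few plain questions, and for these the charges are IAO charges and the bond orders are of Wiberg's kind, in the IAO basis, at B3LYP-D3(BJ)/def2-SVP. How close are the methylene ends at the saddle point? How far has the new bond come there? What has happened to the two old double bonds? Do the two arms behave alike on the way up? How high is the climb, and where does the step end?

The optimised saddle point has C5-C8 measuring 2.42 Å at the transition state, with a bond order of 0.34 for C5-C8. For scale, the finished ring has C5-C8 measuring 1.54 Å at the product end of the path. C5-C8 stands at 30% of its change in bond order at the transition state. The saddle point is early. The two old double bonds carry a bond order of 1.40 for C5-C6 at the transition state and a bond order of 1.42 for C1-C8. Along the path the bonds change in one stage.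

On the charges of the two ends, a charge of -0.22 e on C5 at the reactant end of the path stands beside a charge of -0.20 e on C5 at the transition state. At the other end, a charge of -0.26 e on C8 at the reactant end of the path stands beside a charge of -0.25 e on C8 at the transition state.

Now the energy, and unless something else is named, an energy here is a free energy (low modes after Grimme, 1 atm) at ωB97M-V/def2-TZVP on geometries from B3LYP-D3(BJ)/def2-SVP in the gas phase, and a barrier is counted from the reactant at its lowest located minimum. The calculation gives a barrier in free energy (low modes after Grimme, 1 atm) above the reactant at its lowest located minimum at ωB97M-V/def2-TZVP//B3LYP-D3(BJ)/def2-SVP in the gas phase that comes to 16.3 kcal/mol.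

What happens with a solvent model around the cation? Going from the gas phase to the SMD (solvation model based on density) continuum model of acetonitrile at B3LYP-D3(BJ)/def2-SVP, in electronic energy, lowers the barrier, counted from the reactant at its lowest located minimum, by 4.1 kcal/mol. Going from the gas phase to the SMD (solvation model based on density) continuum model of toluene at B3LYP-D3(BJ)/def2-SVP, in electronic energy, lowers the barrier, counted from the reactant at its lowest located minimum, by 2.2 kcal/mol.

As for where the step ends, the two sides are separated by a reaction energy of -35.9 kcal/mol in free energy (low modes after Grimme, 1 atm) between the separate, relaxed molecules of the two sides at ωB97M-V/def2-TZVP//B3LYP-D3(BJ)/def2-SVP in the gas phase.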